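Student: When these two molecules join into a ring, what happens to the bonds along the way, and how high is the climb?

Tutor: Let us begin with what the drawings show. One partner is `C=C/[CH:2]=[N+:8](/C)[O-:6]`. In it C2 is a carbon with one hydrogen, doubly bonded to N8 and carrying a vinyl group. N8 bears a formal positive charge and a methyl group, and it is bonded to O6, which bears the formal negative charge. The other partner is `C[C:3]([N+](=O)[O-])=[CH2:4]`. Its C3 carries a methyl group and a nitro group, and it is doubly bonded to C4, a methylene end with nothing but hydrogens on it.

Now look at the product, `C=C[C@H:2]1[N:8](C)[O:6][C@@:3](C)([N+](=O)[O-])[CH2:4]1`. It holds a ring of five atoms: C2, N8, O6, C3 and C4. Two bonds form. C2-C4 is a new bond between the carbon next to the vinyl group and the methylene end. O6-C3 is a new bond between the oxygen and the carbon that holds both the methyl and the nitro group. In the drawings C2-N8 drops to a single bond, and C4-C3 drops to a single bond as well. The vinyl group, both methyl groups and the nitro group are drawn the same on both sides of the arrow. At the transition state the reacting atoms form a ring of five atoms, and the arrangement followed here is the exo one.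

That leaves three questions which the drawings alone leave open. Where on the path does the transition state lie? How high is it? And do the two new bonds change together, or one after the other?

Two conventions come before any number. On energies, what follows is electronic energy at B3LYP-D3(BJ)/def2-SVP in the gas phase wherever nothing else is named, with each barrier counted from the complex of the two partners. On bonding, by bond order is meant the Wiberg bond order in the IAO basis, by charge the IAO charge.

We start at the reactant end and look at the two gaps that have to close, the carbon-carbon one and the oxygen-carbon one. In the calculation, at 4% of the stretch of the path in which the bonds change the electronic energy at B3LYP-D3(BJ)/def2-SVP in the gas phase is 5.9 kcal/mol above the complex of the two partners, with C2-C4 at 2.62 Å (bond order 0.08), O6-C3 at 2.47 Å (0.07).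

Next, keep your eye on the same two distances and their bond orders at the top of the profile. Where is that top? The transition state lies at 45% of the stretch of the path in which the bonds change. Looking at the molecule there, at 45% of the stretch of the path in which the bonds change the electronic energy at B3LYP-D3(BJ)/def2-SVP in the gas phase is 16.7 kcal/mol above the complex of the two partners, with C2-C4 at 2.06 Å (bond order 0.48), O6-C3 at 2.10 Å (0.33).

Now for the height of the climb. The path's own level gives a barrier in electronic energy above the complex of the two partners at B3LYP-D3(BJ)/def2-SVP in the gas phase that comes to 16.7 kcal/mol. Energies taken on the same geometries with the second method give a barrier in electronic energy above the complex of the two partners at ωB97M-V/def2-TZVP//B3LYP-D3(BJ)/def2-SVP in the gas phase that comes to 19.0 kcal/mol.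

The last question is the sequence of the two new bonds. Followed from one end of the profile to the other, along the path C2-C4 changes before O6-C3.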